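`[Pd+:4]([c:3]1ncccc1/C=C1\CCc2ccc(OC)cc2C1=O)(<-[OH:6][B-:1](O)([c:5]1cccs1)O)<-[P:2](c1ccccc1)(c1ccccc1)c1ccccc1`

Both sides of the step keep the pyridine ring on palladium through C3, and both keep the exocyclic double bond that ties this ring to a cyclic ketone, itself fused to a benzene ring with a methoxy group. Here is the whole change on the board: `[Pd+:4]([c:3]1ncccc1/C=C1\CCc2ccc(OC)cc2C1=O)(<-[OH:6][B-:1](O)([c:5]1cccs1)O)<-[P:2](c1ccccc1)(c1ccccc1)c1ccccc1>>[Pd:4](<-[P:2](c1ccccc1)(c1ccccc1)c1ccccc1)(<-[OH:6][B:1](O)O)([c:3]1ncccc1/C=C1/C(c2c(CC1)ccc(c2)OC)=O)[c:5]1cccs1`. What happens here is a transmetalation from boron to palladium. On the left, Pd4 carries C3, P2 and O6, and O6 is a hydroxyl oxygen on B1, which also holds C5 of a thiophene ring and further hydroxyl groups. On the right, Pd4 carries C3, P2, O6 and C5, and B1 keeps its oxygens alone, with O6 still between boron and palladium. The neural network potential OrbMol v2 supplied the energies and structures. We take the ketone and the methoxy group as spectators and look at the metal. What is the ligand at P2? P2 belongs to triphenylphosphine. Which bonds does the thiophene ring trade? The bond Pd4-C5 is completed, and C5-B1 is lost. Where does C5 sit before it leaves boron? The drawing leaves it out, but C5 bridges B1 and Pd4 from the start. How do the groups stand round Pd4 at the top of the climb? Around Pd4, C5 faces P2 and O6 faces C3 at the transition state. How far has the thiophene ring travelled at each point? Pd4-C5 is 2.32 Å in the first minimum, 2.15 Å in the transition state and 2.05 Å in the second minimum. C5-B1 goes from 1.66 Å in the first minimum to 1.99 Å in the transition structure. What does the oxygen link do meanwhile? Pd4-O6 moves from 2.14 Å in the first minimum to 2.16 Å in the transition state. B1-O6 goes from 1.53 Å in the first minimum to 1.47 Å at the transition state and to 1.40 Å in the second minimum. The potential approximates ωB97M-V in def2-TZVPD. And what of the atoms that stay on the metal? Pd4-C3 stays at 1.97 Å throughout. Pd4-P2 measures 2.28 Å in the transition structure, against 2.25 Å in the first minimum and 2.34 Å in the second minimum. The angle C3-Pd4-O6 passes from 174° through 171° in the transition state to 173°. Now we turn to the energies and write them beside the three points. Numbers mean gas-phase electronic energy, counted from the starting minimum, except where stated. The step faces a barrier of 10.5 kcal/mol in electronic energy. The path was traced from a single initial conformer. We add 10.2 kcal/mol as the free energy of activation at 298 K (Grimme's treatment of low modes). The step ends 5.0 kcal/mol below its start in electronic energy. We also write down a return barrier of 15.5 kcal/mol in electronic energy, and the free energy of the step at 298 K comes to -5.0 kcal/mol. No further arrangement of the groups round palladium was computed.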